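A: Start with the ring of `O=[N+]([O-])c1ccc([CH:6]2[CH:7]=[CH:1][CH2:3][CH:11]=[CH:10]2)cc1`. C6 bears H6 and a para-nitrophenyl group, and its neighbours C7 and C10 each open a ring double bond. Opposite it, C3 is a methylene carbon carrying H3, flanked by C1 and C11, the other ends of those double bonds.

B: And what must change?

A: C6-H6 and C3-H3 break, and H6-H3 forms.

B: What class of step is that?

A: The step drawn here, read from left to right, is a loss of dihydrogen from a cyclohexa-1,4-diene to an arene.

B: What would one forecast from the structures alone?

A: The forecaster reasoned that two carbon-hydrogen bonds, which it mistook for strong ones although both are doubly allylic and so comparatively weak, would have to stretch substantially before the new bond and the new arene ring paid back. It expected the aryl group on C6 to spread the developing radical-like character. The nitro group should ease any build-up of electron density there. Both effects should shave the barrier relative to the unsubstituted parent.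

B: And the balance of the two sides?

A: The forecaster judged that the exchange of bonds would be slightly downhill in enthalpy. It argued that the diene carried much more zero-point energy than the products, so the bare electronic change should sit above the enthalpic one. Conjugation between the two rings of the product should give some of that back. The forecaster concluded that the electronic reaction energy would be marginally positive.

B: What convention do the figures follow?

A: Barriers are counted from the reactant at its lowest located minimum; unless something else is named they are given in electronic energy, in the gas phase, at ωB97M-V/def2-TZVP//B3LYP-D3(BJ)/def2-SVP.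

B: How high is the climb, then?

A: The calculation arrives at a barrier of 48.9 kcal/mol in electronic energy above the reactant at its lowest located minimum at ωB97M-V/def2-TZVP//B3LYP-D3(BJ)/def2-SVP in the gas phase. The blind forecast of 42.0 kcal/mol for the barrier in electronic energy above the reactant at its lowest located minimum at ωB97M-V/def2-TZVP//B3LYP-D3(BJ)/def2-SVP in the gas phase came out 6.9 kcal/mol too low.

B: And the balance?

A: The step comes out with a reaction energy of -1.5 kcal/mol in electronic energy between the separate, relaxed molecules of the two sides at ωB97M-V/def2-TZVP//B3LYP-D3(BJ)/def2-SVP in the gas phase. For this balance, the blind forecast of 1.0 kcal/mol for the reaction energy in electronic energy between the separate, relaxed molecules of the two sides at ωB97M-V/def2-TZVP//B3LYP-D3(BJ)/def2-SVP in the gas phase came out 2.5 kcal/mol too high.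

B: Same saddle point, other kinds of energy?

A: Zero-point energy brings a barrier of 43.9 kcal/mol in electronic energy with zero-point energy above the reactant at its lowest located minimum at ωB97M-V/def2-TZVP//B3LYP-D3(BJ)/def2-SVP in the gas phase. Enthalpy brings a barrier of 43.4 kcal/mol in enthalpy above the reactant at its lowest located minimum at ωB97M-V/def2-TZVP//B3LYP-D3(BJ)/def2-SVP in the gas phase. Free energy in harmonic form gives a barrier of 44.8 kcal/mol in free energy (harmonic, 1 atm) above the reactant at its lowest located minimum at ωB97M-V/def2-TZVP//B3LYP-D3(BJ)/def2-SVP in the gas phase. The standard state of a free energy for a dissolved species is the fixed concentration to which that energy refers. On the molar standard state the harmonic form stands at a barrier of 44.8 kcal/mol in free energy (harmonic, 1 M) above the reactant at its lowest located minimum at ωB97M-V/def2-TZVP//B3LYP-D3(BJ)/def2-SVP in the gas phase. With low modes after Grimme the computed value is a barrier of 44.4 kcal/mol in free energy (low modes after Grimme, 1 atm) above the reactant at its lowest located minimum at ωB97M-V/def2-TZVP//B3LYP-D3(BJ)/def2-SVP in the gas phase, and on the molar standard state a barrier of 44.4 kcal/mol in free energy (low modes after Grimme, 1 M) above the reactant at its lowest located minimum at ωB97M-V/def2-TZVP//B3LYP-D3(BJ)/def2-SVP in the gas phase.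

B: And the same geometries at other levels?

A: With the saddle point and the minima on both sides kept as optimised at B3LYP-D3(BJ)/def2-SVP, the barrier in electronic energy above the reactant at its lowest located minimum in the gas phase comes to 45.5 kcal/mol at B3LYP-D3(BJ)/def2-SVP, 50.8 kcal/mol at ωB97X-D/6-311+G(d,p), 50.5 kcal/mol at ωB97X-D/def2-TZVP and 48.9 kcal/mol at ωB97M-V/def2-TZVP. Set against B3LYP-D3(BJ)/def2-SVP, ωB97X-D/6-311+G(d,p)//B3LYP-D3(BJ)/def2-SVP raises the barrier, counted from the reactant at its lowest located minimum, by 5.4 kcal/mol, both in electronic energy in the gas phase. Likewise, set against B3LYP-D3(BJ)/def2-SVP, ωB97X-D/def2-TZVP//B3LYP-D3(BJ)/def2-SVP raises the barrier, counted from the reactant at its lowest located minimum, by 5.0 kcal/mol, both in electronic energy in the gas phase.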